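The groups on and next to the reacting atoms can be read straight off the drawing: `C[C:9]#[N+:3][CH-:8]/[C:7](C)=[C:2](/c1cc(F)cc(F)c1)[CH3:1]>>C/[CH:9]=[N:3]/[CH:8]=[C:7](/C)[C:2](c1cc(F)cc(F)c1)=[CH2:1]`. The step drawn here, read from left to right, is a [1,6] shift of hydrogen from a methyl group, cis to the dipole on the far carbon of the vinyl group, to the nitrile carbon of a C-vinyl nitrile ylide, giving a 2-azatriene. C9, the nitrile carbon, bears a methyl group and a triple bond to N3, and N3 carries the formal positive charge. C8, the next atom along the chain, bears one hydrogen and the formal negative charge. C7 bears a methyl group and a double bond to C2. C2 bears a phenyl ring with a fluorine on each of its two meta positions, and it also bears C1, the methyl carbon that holds H1. The atom that loses H1 and the atom that gains it are linked through the chain of C2, C7, C8 and N3. H1-C1 breaks and H1-C9 forms. C1-C2 rises to a double bond, C2-C7 drops to a single bond, and C7-C8 rises to a double bond. In the product, C1 is a methylene end, C9 bears the former H1 beside its methyl group and has a double bond to N3 where the reactant has a triple bond, and the formal charges on N3 and C8 are gone. The geometries come from B3LYP-D3(BJ)/def2-SVP; the barriers, electronic energies in the gas phase, count from the reactant at its lowest located minimum. Between M06-2X/def2-TZVP and ωB97M-V/def2-TZVP this step's barrier moves by -1.2 kcal/mol: from 15.1 kcal/mol to 13.9 kcal/mol. The class's own record, 166 steps computed alike: a median move of -1.0 kcal/mol, eight of ten from -1.5 kcal/mol to -0.7 kcal/mol: this step lies inside that span. For a next step computed alike expect the barrier at ωB97M-V/def2-TZVP within 0.5 kcal/mol of its barrier at M06-2X/def2-TZVP plus the class's median: among the steps counted the allowance covered eight of ten or more. By themselves this step's two barriers differ by 1.2 kcal/mol; the sum with the median is 14.1 kcal/mol, 0.2 kcal/mol the distance left: within the allowance. This step belongs to the 166 steps counted.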